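`O=[C:8]=[CH:2]Br.C[CH:3]=[O:1]>>C[C@H:3]1[C@@H:2](Br)[C:8](=O)[O:1]1`

`O=[C:8]=[CH:2]Br.COC(=O)[CH:3]=[O:1]>>COC(=O)[C@@H:3]1[C@H:2](Br)[C:8](=O)[O:1]1`

Read from left to right, both reactions drawn here are of one class: each is a [2+2] cycloaddition of a ketene with a carbonyl compound to a beta-lactone.

The single change between the two structures is the group on C3: a methyl group in the methyl member, a methoxycarbonyl group in the methoxycarbonyl member. This group stands directly on an atom that gains a bond. The ketene is the same in both reactions: C2 carries a bromine atom and a hydrogen and is doubly bonded to C8, which is in turn doubly bonded to its oxygen. The other partner is an aldehyde in both, with C3 carrying one hydrogen and doubly bonded to O1: acetaldehyde in the methyl member, methyl glyoxylate in the methoxycarbonyl member, where the ester carbon is attached to C3. Two bonds form in both reactions, C2-C3 and C8-O1. C2-C8 drops to a single bond, and C3-O1 drops to a single bond; neither of them breaks. The ester group of the methoxycarbonyl member keeps all its bonds as drawn. Each product is a four-membered lactone ring. Its ring consists of O1, C3, C2 and C8; C8 keeps its oxygen as a carbonyl group outside the ring, C2 keeps the bromine, and C2 and C3 are drawn as stereocentres.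

The energies at both levels rest on the geometries optimised at B3LYP-D3(BJ)/def2-SVP; the two barriers have the same kind of zero: the separated molecules; no lower barrier is named where the two lie within 1.0 kcal/mol; the barriers are given in electronic energy, in the gas phase.

The barriers at B3LYP-D3(BJ)/def2-SVP are 15.7 kcal/mol for the methyl member and 12.6 kcal/mol for the methoxycarbonyl member; the methoxycarbonyl member's is the lower by 3.1 kcal/mol.

The methyl member's barrier stands at 19.6 kcal/mol and the methoxycarbonyl member's at 17.9 kcal/mol at ωB97M-V/def2-TZVP: the two lie 1.7 kcal/mol apart, and the methoxycarbonyl member has the lower barrier.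

With the change of level the methyl member's barrier moves by +3.9 kcal/mol and the methoxycarbonyl member's by +5.3 kcal/mol; the gap between the two, counted as the methoxycarbonyl member's barrier less the methyl member's, changes from -3.1 kcal/mol to -1.7 kcal/mol, by 1.4 kcal/mol.

Among 461 counted pairs that 357 reactions of the class form, a barrier's move has a median size of 4.7 kcal/mol, a gap's move one of 0.7 kcal/mol, and eight of ten gaps move by no more than 1.5 kcal/mol; of the 338 pairs whose gap is called at B3LYP-D3(BJ)/def2-SVP, the order at ωB97M-V/def2-TZVP is the same in 306, the reverse in 4 and too close to call in 28; this pair is one of those counted.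

Where a further pair of the class comes in, take the gap at B3LYP-D3(BJ)/def2-SVP as the estimate of the gap at ωB97M-V/def2-TZVP, usually to within 1.5 kcal/mol; a barrier by itself moves by 4.7 kcal/mol in the median, at least twice as far as a gap (0.7 kcal/mol); these numbers leave aside how near either level comes to the truth.

Here the gap moves by 1.4 kcal/mol, which is within the allowance of 1.5 kcal/mol; the pair's order holds: the methoxycarbonyl member has the lower barrier at B3LYP-D3(BJ)/def2-SVP and at ωB97M-V/def2-TZVP.

How often such an estimate holds was counted on some computed cases of the class; for further cases it may hold less often.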